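In `O=[C:9](OO)[CH2:1][CH:4](O)[C:3](=O)O` the four carbons of an open chain are all reacting atoms. C9 is the carbonyl carbon of a peroxy acid group, and its peroxide oxygen is joined to a second oxygen that ends in a hydrogen. C3 is the carbon of a carboxylic acid group. C4, the neighbour of C3, bears a hydroxyl group and one hydrogen, and C1 is a methylene carbon between C4 and C9. The reaction as drawn is `O=[C:9](OO)[CH2:1][CH:4](O)[C:3](=O)O>>O[CH:4]=[CH2:1].O=[C:9](OO)[C:3](=O)O`. The steps classed with this one are steps that start from one molecule, taken from two public data sets and computed anew; they share one pattern of bonds with it: a carbon-carbon bond forms, two carbon-carbon bonds break and a carbon-carbon single bond becomes a double bond. Membership goes by the changing bonds and by which of them share an atom, not by what else the molecule bears; the largest member has 10 non-hydrogen atoms.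

The chain runs in the sequence C9, C1, C4, C3, with the two acid carbons at its ends and the two carbons C1 and C4 between them. Each of the two acid carbons is bonded to one of these inner carbons, and the step severs both of those links: C1-C9 breaks and C4-C3 breaks. In the same step C9-C3 forms between the two chain ends. C4-C1, a single bond in the reactant, rises to a double bond. At the saddle point the reacting atoms C1, C4, C3 and C9 form a ring of four atoms. One molecule gives two. The first product, `[CH2:1]=[CH:4]O`, is vinyl alcohol, in which the new double bond links C4, with its hydroxyl group, to the methylene end C1. The second product, `O=[C:3](O)[C:9](=O)OO`, has the new bond C9-C3, which places the peroxy acid group and the carboxylic acid group on adjacent carbons.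

Measured from the minimum at the reactant end of the path, the two barriers share one level, B3LYP-D3(BJ)/def2-SVP, which also gave geometries and harmonic frequencies; the gas counts as ideal, 1 atm, 298.15 K; in this class one molecule passes through the saddle point. The Gibbs free energy of activation is the electronic barrier plus the changes in zero-point energy and thermal enthalpy, plus the entropy term, which is minus the temperature times the change in entropy. This step's barrier goes from 82.1 kcal/mol in electronic energy to 80.3 kcal/mol in free energy: by -1.8 kcal/mol. Over 406 counted steps of the class: a median correction of -2.1 kcal/mol, -3.5 kcal/mol to -1.0 kcal/mol for four in five; this step's correction lies inside that range. To estimate a further step of this class, take 2.1 kcal/mol off its electronic barrier and expect to be within 1.4 kcal/mol, as for at least four in five counted steps. For this step the median correction gives 80.0 kcal/mol, the computed barrier 80.3 kcal/mol: a gap of 0.3 kcal/mol, inside the margin.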